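`CCOC(=O)[C:4]1=[CH:1][CH2:9][S:7](=O)(=O)[CH2:8][CH:3]=[C:10]1C>>CCOC(=O)/[C:4]([CH:1]=[CH2:9])=[C:10](\C)[CH:3]=[CH2:8].O=[S:7]=O`

`CCC(=O)[C:4]1=[CH:1][CH2:9][S:7](=O)(=O)[CH2:8][CH:3]=[C:10]1C>>CCC(=O)/[C:4]([CH:1]=[CH2:9])=[C:10](\C)[CH:3]=[CH2:8].O=[S:7]=O`

The pair shown is made of two reactions of a single class: each time, from left to right as drawn, a cheletropic loss of sulfur dioxide from a 2,7-dihydrothiepine 1,1-dioxide to a hexa-1,3,5-triene whose middle double bond is cis along the chain.

One group separates the two structures: the ethoxycarbonyl member has an ethoxycarbonyl group on C4 where the propanoyl member has a propanoyl group. The left-hand side of each reaction holds one molecule, a seven-membered ring of six carbon atoms and S7, in which S7 bears two oxygen atoms and is bonded to C9 and C8. The right-hand side of each reaction holds two molecules: sulfur dioxide, made of S7 and its two oxygen atoms, and an open chain of the six carbon atoms in the order C9, C1, C4, C10, C3, C8. Two bonds are gone: C9-S7 breaks and C8-S7 breaks. Between the two sides, C9-C1 rises to a double bond, C4-C10 rises to a double bond and C3-C8 rises to a double bond, while C1-C4 drops to a single bond and C10-C3 drops to a single bond. On both sides the carbonyl carbon of the changed group is bonded directly to C4, which is an atom of C1-C4 and of C4-C10 and, on the right-hand side, an inner carbon of the chain. The two broken bonds lie further off: C1 stands between C4 and C9, and C10 and C3 stand between C4 and C8.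

The same structures, those optimised at B3LYP-D3(BJ)/def2-SVP, are used at both levels; gas phase and electronic energy are common to the four reaction energies; for both members the reaction energy is taken between the separate, relaxed molecules of the two sides, right-hand side less left-hand side; which member has the lower, that is the more negative, reaction energy is said only for differences above 1.0 kcal/mol.

The reaction energies at M06-2X/def2-TZVP are 25.5 kcal/mol (the ethoxycarbonyl member) and 24.5 kcal/mol (the propanoyl member); neither is named as the lower, since 1.0 kcal/mol is too close to call.

At ωB97M-V/def2-TZVP the ethoxycarbonyl member shows a reaction energy of 25.8 kcal/mol, the propanoyl member one of 24.6 kcal/mol; the difference comes to 1.2 kcal/mol, and the lower value belongs to the propanoyl member.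

Subtracting the ethoxycarbonyl member's reaction energy from the propanoyl member's gives the energy of a formal exchange: the propanoyl member's reaction forwards, the ethoxycarbonyl member's backwards.

On going from M06-2X/def2-TZVP to ωB97M-V/def2-TZVP the reaction energy of the ethoxycarbonyl member shifts by +0.3 kcal/mol, the one of the propanoyl member by +0.1 kcal/mol; the difference between the two changes by 0.2 kcal/mol, from -1.0 kcal/mol to -1.2 kcal/mol.

Within the class (128 counted pairs from 92 reactions), a pair's difference changes by a median of 0.2 kcal/mol, against 0.1 kcal/mol for a reaction energy alone, both as sizes; in eight pairs out of ten the change is 0.4 kcal/mol or less; for the 71 pairs that can be ranked at M06-2X/def2-TZVP, the ranking at ωB97M-V/def2-TZVP is the same in 67, reversed in none and too close to call in 4; the pairs counted for the class include this pair.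

Looking ahead to the next pair of this class, the difference at M06-2X/def2-TZVP is kept as the estimate at ωB97M-V/def2-TZVP, with 0.4 kcal/mol either way covering eight cases out of ten; of the 71 ranked pairs the ranking survives in 67; in this class one reaction energy alone shifts no more than a difference changes: 0.1 kcal/mol against 0.2 kcal/mol in the median; the accuracy of either level is not what these counts test.

Held against that rule, this pair's difference changes by 0.2 kcal/mol, within the rule's 0.4 kcal/mol; the call is too close at M06-2X/def2-TZVP; at ωB97M-V/def2-TZVP the lower reaction energy belongs to the propanoyl member.

How often such an estimate holds was counted on some computed cases of the class; for further cases it may hold less often.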